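The reaction `O=[CH:1][O-:3].Fc1ccc([CH2:7][Br:8])cc1>>O=[CH:1][O:3][CH2:7]c1ccc(F)cc1.[Br-:8]` brings together two partners. In `O=[CH:1][O-:3]` the oxygen O3 carries the formal negative charge and is bonded to C1, which also bears a doubly bonded oxygen and one hydrogen. In `Fc1ccc([CH2:7][Br:8])cc1` the carbon C7 is a methylene group joined to Br8 on one side and to a benzene ring on the other, and a fluorine atom sits on the ring opposite to that methylene group. As drawn, the O3-C7 bond forms and the C7-Br8 bond breaks, which leaves an ester and a free bromide ion.

The forecaster reasoned that the ring next to the reacting carbon should make the attack easier than at a plain alkyl bromide. It reasoned that bromide should leave readily and that the fluorine atom would matter little. Against this, the forecaster argued that a carboxylate with its charge spread over two oxygen atoms should be a mediocre nucleophile. The forecaster thought that the anion would give up stabilisation by the polar medium as its charge spreads on the way to the saddle point. For the reaction energy, the forecaster expected the new carbon-oxygen bond to outweigh the carbon-bromine bond given up. It expected the delocalisation given up by the carboxylate, and the stabilisation of the starting anion by the medium, to temper that balance.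

A convention comes before any value: energies are given in electronic energy at ωB97M-V/def2-TZVP//B3LYP-D3(BJ)/ma-def2-SVP (with p functions on hydrogen) in a conductor-like polarizable continuum model of acetonitrile, unless something else is named, and a barrier is counted from the separated molecules; the geometries were optimised in that medium too. Within that convention the calculation gives a barrier in electronic energy above the separated molecules at ωB97M-V/def2-TZVP//B3LYP-D3(BJ)/ma-def2-SVP (with p functions on hydrogen) in a conductor-like polarizable continuum model of acetonitrile that comes to 10.2 kcal/mol. The blind forecast of 20.0 kcal/mol for the barrier in electronic energy above the separated molecules at ωB97M-V/def2-TZVP//B3LYP-D3(BJ)/ma-def2-SVP (with p functions on hydrogen) in a conductor-like polarizable continuum model of acetonitrile lies 9.8 kcal/mol over the calculated value. The balance between the two sides of the equation is a reaction energy of -21.0 kcal/mol in electronic energy between the separate, relaxed molecules of the two sides at ωB97M-V/def2-TZVP//B3LYP-D3(BJ)/ma-def2-SVP (with p functions on hydrogen) in a conductor-like polarizable continuum model of acetonitrile. On this second quantity, the blind forecast of -12.0 kcal/mol for the reaction energy in electronic energy between the separate, relaxed molecules of the two sides at ωB97M-V/def2-TZVP//B3LYP-D3(BJ)/ma-def2-SVP (with p functions on hydrogen) in a conductor-like polarizable continuum model of acetonitrile lies 9.0 kcal/mol over the calculated value.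

The same saddle point can be quoted from another starting point. With the zero moved to the complex, the optimised structures yield a barrier in electronic energy above the complex of the two partners at ωB97M-V/def2-TZVP//B3LYP-D3(BJ)/ma-def2-SVP (with p functions on hydrogen) in a conductor-like polarizable continuum model of acetonitrile that comes to 13.6 kcal/mol. At the level of the geometries, counted from the complex of the two partners the barrier in electronic energy at B3LYP-D3(BJ)/ma-def2-SVP (with p functions on hydrogen) in a conductor-like polarizable continuum model of acetonitrile is 2.5 kcal/mol higher than counted from the separated molecules. One caution: in a basis of this size each partner borrows the other's basis functions once the two are close, which lowers the complex and the transition state by a few kcal/mol against the separated molecules (basis-set superposition).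

Next, the method is exchanged on fixed structures: with the saddle point and the minima on both sides kept as optimised at B3LYP-D3(BJ)/ma-def2-SVP (with p functions on hydrogen), the barrier in electronic energy above the separated molecules in a conductor-like polarizable continuum model of acetonitrile comes to 6.9 kcal/mol at B3LYP-D3(BJ)/ma-def2-SVP (with p functions on hydrogen), 5.6 kcal/mol at B3LYP-D3(BJ)/def2-TZVP, 8.9 kcal/mol at PBE0-D3(BJ)/def2-TZVP, 11.5 kcal/mol at ωB97X-D/def2-TZVP and 10.2 kcal/mol at ωB97M-V/def2-TZVP.

The surroundings are the remaining variable. For the medium of the geometries, going from the gas phase to a conductor-like polarizable continuum model of acetonitrile at B3LYP-D3(BJ)/ma-def2-SVP (with p functions on hydrogen), both on the geometries optimised in a conductor-like polarizable continuum model of acetonitrile, in electronic energy, raises the barrier, counted from the separated molecules, by 19.6 kcal/mol. With the second continuum, going from the gas phase to a conductor-like polarizable continuum model of dichloromethane at B3LYP-D3(BJ)/ma-def2-SVP (with p functions on hydrogen), both on the geometries optimised in a conductor-like polarizable continuum model of acetonitrile, in electronic energy, raises the barrier, counted from the separated molecules, by 18.0 kcal/mol. Finally, going from the gas phase to a conductor-like polarizable continuum model of water at B3LYP-D3(BJ)/ma-def2-SVP (with p functions on hydrogen), both on the geometries optimised in a conductor-like polarizable continuum model of acetonitrile, in electronic energy, raises the barrier, counted from the separated molecules, by 19.9 kcal/mol.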